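`O=c1o[cH:3][cH:1][cH:4][cH:5]1.CCOC(=O)/[CH:6]=[CH:7]/C>>CCOC(=O)[C@@H:6]1[C@H:5]2C(=O)O[C@H:3]([CH:1]=[CH:4]2)[C@H:7]1C`

`O=c1o[cH:3][cH:1][cH:4][cH:5]1.C/[CH:6]=[CH:7]/C>>C[C@@H:6]1[C@H:5]2C(=O)O[C@H:3]([CH:1]=[CH:4]2)[C@H:7]1C`

Each of the two reactions drawn here, read from left to right, is a Diels-Alder reaction of a 2-pyrone with an alkene.

The single change between the two structures lies on C6: the ethoxycarbonyl member carries an ethoxycarbonyl group there, and the methyl member a methyl group. C6 is one of the two alkene carbons, and it is itself an atom that takes a new bond in the reaction. The other alkene carbon, C7, carries a methyl group in both members, and the substituents on C6 and C7 stand trans across the double bond as drawn. The diene is the same molecule in both reactions: a pyrone, a six-membered ring of one oxygen and five carbons. Its ring oxygen is bonded to the carbonyl carbon and to C3, its carbonyl carbon is bonded to C5, and C1 and C4 complete the ring between C3 and C5. The alkene of the methyl member is a four-carbon hydrocarbon; that of the ethoxycarbonyl member is an ethyl ester whose carbonyl carbon is bonded to C6. In both reactions two bonds form, C5-C6 and C3-C7. C6-C7 drops to a single bond, as do C5-C4 and C1-C3, and C4-C1 rises to a double bond. Each product is bicyclic: a new six-membered carbocycle runs through C3, C1, C4, C5, C6 and C7, and the ring oxygen and carbonyl carbon of the pyrone remain as a two-atom lactone bridge between C3 and C5. The product of the ethoxycarbonyl member bears its ester group on C6, and the product of the methyl member bears a methyl group there.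

The zero of both barriers is the separated molecules; gaps of 1.0 kcal/mol or less are left uncalled; electronic energy and the gas phase hold for every barrier here; no structure is optimised anew for either level: the geometries are those of B3LYP-D3(BJ)/def2-SVP.

The ethoxycarbonyl member's barrier stands at 18.2 kcal/mol and the methyl member's at 21.3 kcal/mol at M06-2X/def2-TZVP; between the two lies a gap of 3.1 kcal/mol, the ethoxycarbonyl member being the lower.

At ωB97M-V/def2-TZVP the barrier is 18.3 kcal/mol for the ethoxycarbonyl member and 21.8 kcal/mol for the methyl member; the gap is 3.5 kcal/mol, and the lower barrier is the ethoxycarbonyl member's.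

The barriers move by +0.1 kcal/mol for the ethoxycarbonyl member and by +0.5 kcal/mol for the methyl member between M06-2X/def2-TZVP and ωB97M-V/def2-TZVP; the gap, the methyl member's barrier less the ethoxycarbonyl member's, goes from +3.1 kcal/mol to +3.5 kcal/mol: a move of 0.4 kcal/mol.

For the 178 pairs counted in this class, which 125 reactions make up, 0.3 kcal/mol is the median size of a barrier's move and 0.2 kcal/mol that of a gap's; eight of ten gaps move by 0.4 kcal/mol or less; of the 123 pairs whose gap is called at M06-2X/def2-TZVP, the order is kept at ωB97M-V/def2-TZVP by 121, turned round by none and too close to call for 2; this pair is one of those counted.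

Should a further pair of this class come up, the gap at ωB97M-V/def2-TZVP is estimated as the gap at M06-2X/def2-TZVP, plus or minus 0.4 kcal/mol in eight cases of ten; against a gap's 0.2 kcal/mol, a barrier's own median move is 0.3 kcal/mol: more, but not twice as much; what is counted is how the change of level carries through a pair, not the error of either level.

The gap of this pair moves by 0.4 kcal/mol, which lies within the 0.4 kcal/mol of eight in ten; the ethoxycarbonyl member has the lower barrier at M06-2X/def2-TZVP and at ωB97M-V/def2-TZVP alike: the order holds.

How often such an estimate holds was counted on some computed cases of the class; for further cases it may hold less often.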